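In the reactant of `COc1cccc(-c2ccc[c:5]([N:2]=[N+:8]=[N-:7])[n:9]2)c1>>COc1cccc(-c2ccc[c:5]3[n:2][n:8][n:7][n:9]23)c1`, two groups flank the ring nitrogen N9 of a pyridine: an azide group on C5 and, on the carbon at the other side of N9, an aryl ring that carries a methoxy group meta to the link between the two rings. As drawn, from left to right, this step is an azide-tetrazole ring closure. C5 is a carbon of the six-membered ring, bonded to N9, to a ring carbon that bears a hydrogen, and to N2, the inner nitrogen of the azide. The azide is a chain of three nitrogens: N2 on C5, then the central N8 with a formal positive charge, then the terminal N7 with a formal negative charge. N9 carries no substituent and is bonded to two ring carbons. The reactant is a single molecule, and both ends of the new bond belong to it. C5 is joined through N2 and N8 to N7, so the N9-N7 bond that forms closes a ring of five atoms. No bond is drawn as breaking. C5-N2, a single bond in the azide as drawn, gains double-bond character. The aryl ring and its methoxy group are drawn unchanged on both sides. What is new in the product is a tetrazole ring of four nitrogens and one carbon, fused to the six-membered ring through C5 and N9; N9 now bears three ring bonds, one of them to N7, and the formal charges of the azide are gone. Both barriers are electronic energies in the gas phase, counted from the reactant at its lowest located minimum, on geometries from B3LYP-D3(BJ)/def2-SVP. Between B3LYP-D3(BJ)/def2-SVP and B3LYP-D3(BJ)/def2-TZVP this step's barrier moves by -0.7 kcal/mol: from 21.5 kcal/mol to 20.8 kcal/mol. The class's own record, 355 steps computed alike: a median move of -0.1 kcal/mol, eight of ten from -0.5 kcal/mol to +0.7 kcal/mol: this step lies under the lower end of that span. The class's median move, -0.1 kcal/mol, is small: what counts on a next step of this class computed alike is the allowance: the barrier at B3LYP-D3(BJ)/def2-SVP with the median added came within 0.8 kcal/mol of the barrier at B3LYP-D3(BJ)/def2-TZVP in eight of ten or more of these steps. For this step the sum is 21.4 kcal/mol and the barrier at B3LYP-D3(BJ)/def2-TZVP 20.8 kcal/mol: 0.6 kcal/mol apart, within the allowance.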